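`Clc1ccccc1-[n:7]1[n:5][cH:3][n:2][n:1]1>>Clc1ccccc1[N-:7][N+:5]#[CH:3].[N:2]#[N:1]`

`c1cncc(-[n:7]2[n:5][cH:3][n:2][n:1]2)c1>>c1cncc([N-:7][N+:5]#[CH:3])c1.[N:2]#[N:1]`

As drawn, from left to right, either reaction is a loss of dinitrogen from a 2-substituted tetrazole to a nitrile imine.

The two structures differ in one group, the aryl group on N7: the 2-chlorophenyl member carries a 2-chlorophenyl group there, the 3-pyridyl member a 3-pyridyl group. In the 2-chlorophenyl member the chlorine stands on the ring carbon next to the carbon bonded to N7; in the 3-pyridyl member one ring carbon separates the ring nitrogen from the carbon bonded to N7. Each reactant also holds a five-membered ring of four nitrogen atoms and one carbon atom, and that carbon bears a hydrogen. Read round this ring, the atoms run N7, N5, C3, N2, N1, and N1 is bonded back to N7. In both reactions two bonds break, C3-N2 and N7-N1, and the ring opens. C3-N5 becomes a triple bond as drawn, and N1-N2 becomes the triple bond of dinitrogen. N7, the atom that bears the varied group, is one end of a breaking bond. The products are dinitrogen, from N1 and N2, and a nitrile imine in which the aryl group remains on N7, N7 carries a formal negative charge, N5 a formal positive charge, and C3 keeps its hydrogen.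

Every barrier below is computed at B3LYP-D3(BJ)/def2-SVP in the gas phase; both members' barriers are counted from the reactant at its lowest located minimum; two barriers that lie 1.0 kcal/mol or less apart count as too close to call; each structure is optimised at B3LYP-D3(BJ)/def2-SVP, and the harmonic frequencies are computed on it at the same level; 298.15 K and 1 atm, ideal gas, are the conditions of the free energies.

In electronic energy the calculation gives 37.2 kcal/mol for the 2-chlorophenyl member and 39.2 kcal/mol for the 3-pyridyl member, a gap of 2.0 kcal/mol with the 2-chlorophenyl member as the lower.

In free energy the barrier is 32.1 kcal/mol for the 2-chlorophenyl member and 34.2 kcal/mol for the 3-pyridyl member; between the two lies a gap of 2.1 kcal/mol, the 2-chlorophenyl member being the lower.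

The barriers move by -5.1 kcal/mol for the 2-chlorophenyl member and by -5.0 kcal/mol for the 3-pyridyl member between electronic energy and free energy; the gap between the two, counted as the 3-pyridyl member's barrier less the 2-chlorophenyl member's, changes from +2.0 kcal/mol to +2.1 kcal/mol, by 0.1 kcal/mol.

Taking the counted pairs of the class together, 46 pairs of 46 reactions, the same change of the kind of energy moves a barrier by 4.7 kcal/mol in the median and a pair's gap by 0.2 kcal/mol, sizes without sign; eight of ten gaps move by 0.6 kcal/mol or less; among the 30 pairs with a called gap in electronic energy the order is the same in free energy for 25, the other way round for none and too close to call for 5; the count takes in this pair too.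

Where a further pair of the class comes in, the estimate of the gap in free energy is the gap in electronic energy, to within 0.6 kcal/mol in eight cases of ten; a barrier by itself moves by 4.7 kcal/mol in the median, at least twice as far as a gap (0.2 kcal/mol); these numbers leave aside how near the harmonic treatment comes to the truth.

For this pair the gap's move is 0.1 kcal/mol: within the 0.6 kcal/mol that covers eight cases of ten; and the order stands: the lower barrier is the 2-chlorophenyl member's in electronic energy and in free energy.

How often such an estimate holds was counted on some computed cases of the class; for further cases it may hold less often.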